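`[H]/[N:2]=[C:1](\O)[N:5](C)[C:6](=O)O`

What does it take to make C6-N2 and break N5-C6 in `[H]/[N:2]=[C:1](\O)[N:5](C)[C:6](=O)O>>C/[N:5]=[C:1](\O)[NH:2][C:6](=O)O`?

Sorted by what happens to the bonds, this step stands with steps that start from one molecule, from a public data set, recomputed at one level, in which likewise a carbon-nitrogen bond forms, a carbon-nitrogen bond breaks, a carbon-nitrogen single bond becomes a double bond and a carbon-nitrogen double bond becomes a single bond. The sorting looks at the changing bonds and at which of them share an atom, at nothing beyond in the molecule; the members hold up to 9 non-hydrogen atoms.

Let us go through the drawing slowly, beginning with those two bonds. C6 is the carbon of a carboxylic acid group, with one doubly bonded oxygen and one hydroxyl group, and its third neighbour in the reactant is N5. N5 has three single bonds: to C6, to a methyl group and to C1. C1 bears a hydroxyl group, the single bond to N5 and a double bond to N2. N2 carries one hydrogen and its double bond to C1, and it has no bond to C6 in the reactant.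

In the step, N5-C6 breaks and C6-N2 forms, so the acid group changes nitrogen within one molecule. In the same step, N5-C1 rises to a double bond and C1-N2 drops to a single bond. At the saddle point the reacting atoms C1, N2, C6 and N5 form a ring of four atoms. The product has N5 doubly bonded to C1 with the methyl group as its one other substituent, while N2 now bears the acid group and its hydrogen.

B3LYP-D3(BJ)/def2-SVP, gas phase, for energies, geometries and harmonic frequencies alike; in this class one molecule passes through the saddle point, and both barriers count from the minimum at the reactant end of the path. To the electronic barrier is added the change in zero-point energy, the energy that a molecule's vibrations keep even at absolute zero. The electronic barrier of this step, 37.0 kcal/mol, becomes 35.2 kcal/mol with zero-point energy: the correction amounts to -1.8 kcal/mol. Counted over 76 of the class's steps, the correction has a median of -2.2 kcal/mol; the middle four fifths reach from -3.1 kcal/mol to -1.5 kcal/mol; the step told here lies inside that range. With only the electronic barrier of a further step in hand: take off 2.2 kcal/mol, keep 0.9 kcal/mol as margin; at least four of five counted steps lay inside. On this step the rule predicts 34.8 kcal/mol, the calculation finds 35.2 kcal/mol, 0.4 kcal/mol away, inside the margin.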